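Question: for the step `C[N+:8](=[CH2:9])[N-:2]C(=O)C(F)(F)F.CCO[C:4]#[CH:3]>>CCO[C:4]1=[CH:3][CH2:9][N:8](C)[N:2]1C(=O)C(F)(F)F`, how high is the barrier and what does the transition state look like?

Seeing the structures, the forecaster thought that the trifluoroacetyl group would pull electron density out of N2 and leave the dipole electron-poor.

The step drawn here, read from left to right, is a 1,3-dipolar cycloaddition of an azomethine imine to an alkyne.

Partner A is `[CH2:9]=[N+:8](C)[N-:2]C(=O)C(F)(F)F`, which bears N2, N8 and C9, and partner B is `[CH:3]#[C:4]OCC`, which bears C3 and C4.

Partner A carries a methyl group and a formal positive charge on N8, and a formal negative charge on N2, which also bears the trifluoroacetyl group. Partner B is a terminal alkyne with an ethoxy group on C4. In the drawn product C9-C3 and N2-C4 are new bonds, C9-N8 drops to a single bond and C3-C4 is a double bond. The product holds a five-membered ring.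

The forecaster reasoned that the methylene carbon C9 would be the most electrophilic site of partner A. It reasoned that the ethoxy group would donate strongly into the triple bond and make the terminal carbon C3 the nucleophilic end. C4 was expected to be comparatively electron-deficient, and the forecaster thought that it would suit the lone pair on N2. Because the two ends looked well matched, the forecaster expected a concerted but strongly asynchronous transition state. C9-C3 should be well advanced there, and N2-C4 should lag clearly behind. The forecaster reasoned that C4 would reach its full electrophilic character only once C9-C3 had begun to build charge across the dipole. Closing the ring should be strongly exergonic. With so polarized a pairing, the forecaster concluded that the saddle point would come early. The forecaster argued that a narrowed frontier gap and the unsubstituted methylene end would ease the barrier, while the loss of the triple bond and the ordering of the two partners would still cost something.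

The calculation locates a saddle point with a single imaginary frequency of 352i cm-1. The optimised structure shows C9-C3 at 1.91 Å at the transition state, against C9-C3 at 1.51 Å at the product end of the path. The blind forecast of 2.15 Å for C9-C3 at the transition state came out 0.24 Å too long. At the nitrogen end of the ring the same structure shows N2-C4 at 3.20 Å, against N2-C4 at 1.45 Å at the product end of the path. The blind forecast of 2.60 Å for N2-C4 at the transition state came out 0.60 Å too short.

The next question is how far each bond has come. The charges are IAO charges and the bond orders are of Wiberg's kind, in the IAO basis, at B3LYP-D3(BJ)/def2-SVP. The saddle point carries a C9-C3 bond order of 0.49 at the transition state and an N2-C4 bond order of 0.07. The multiple bonds of the two partners show a C9-N8 bond order of 1.33 and a C3-C4 bond order of 2.28. Measured as progress, C9-C3 stands at 48% of its change in bond order, while N2-C4 stands at 7% of its change in bond order. The two forming bonds have made 27% of their change in bond order on average. As for where the saddle point stands on the path, the blind forecast that the transition state would be early holds: the transition state is early. Of the stretching of the two forming bonds in the imaginary mode, C9-C3 makes up 95%. Along the path the bonds change in one stage, and along the path N2-C4 lags behind C9-C3.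

In the same structure partner B has given up 0.24 e of charge at the transition state, and partner A has taken up 0.24 e of charge at the transition state. On the orbital side, the gap from the HOMO of partner B to the LUMO of partner A at B3LYP-D3(BJ)/def2-SVP, 4.3 eV, is smaller than the gap from the HOMO of partner A to the LUMO of partner B at B3LYP-D3(BJ)/def2-SVP, 8.3 eV.

Energies remain. Unless something else is named, barriers are counted from the complex of the two partners and given in free energy (low modes after Grimme, 1 M), in the gas phase, at ωB97M-V/def2-TZVP//B3LYP-D3(BJ)/def2-SVP. The price of reshaping the partners comes first: the electronic distortion energy of partner A at B3LYP-D3(BJ)/def2-SVP in the gas phase, 13.6 kcal/mol, is larger than that of partner B, 8.4 kcal/mol. Against that distortion stands an electronic interaction energy of -23.0 kcal/mol between the two distorted partners at the transition state at B3LYP-D3(BJ)/def2-SVP in the gas phase. The whole step comes with a -53.0 kcal/mol reaction energy in free energy (low modes after Grimme, 1 M) between the minima at the two ends of the path at ωB97M-V/def2-TZVP//B3LYP-D3(BJ)/def2-SVP in the gas phase.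

The height of the barrier is the final item. Level after level on the same structures (the saddle point and the minima on both sides, from B3LYP-D3(BJ)/def2-SVP), the barrier in free energy (low modes after Grimme, 1 M) above the complex of the two partners in the gas phase reads 11.1 kcal/mol at B3LYP-D3(BJ)/def2-SVP, 10.4 kcal/mol at B3LYP/6-31G(d), 11.9 kcal/mol at B3LYP-D3(BJ)/def2-TZVP, 9.2 kcal/mol at PBE0-D3(BJ)/def2-SVP and 15.9 kcal/mol at ωB97M-V/def2-TZVP. The blind forecast of 16.0 kcal/mol for the barrier in free energy (low modes after Grimme, 1 M) above the complex of the two partners at ωB97M-V/def2-TZVP//B3LYP-D3(BJ)/def2-SVP in the gas phase came out 0.1 kcal/mol too high, which counts as a hit.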